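`COC[N:4]=[N+:3]=[N-:5].C[C:1]#[C:6]Br>>COC[n:4]1[n:3][n:5][c:1](C)[c:6]1Br`

`CC(C)(C)[N:4]=[N+:3]=[N-:5].C[C:1]#[C:6]Br>>CC(C)(C)[n:4]1[n:3][n:5][c:1](C)[c:6]1Br`

Each of the two reactions drawn here, read from left to right, is a 1,3-dipolar cycloaddition of an azide to an alkyne.

The single change between the two structures is the group on N4: a methoxymethyl group in the methoxymethyl member, a tert-butyl group in the tert-butyl member. In the methoxymethyl member, a methylene carbon is bonded to N4 and carries a methoxy oxygen; in the tert-butyl member, a quaternary carbon is bonded to N4 and carries three methyl groups. Each organic azide has the nitrogen chain N4, N3, N5, with a formal positive charge on N3 and a formal negative charge on N5. The partner in both members is one alkyne, whose C1 bears a methyl group and whose C6 bears a bromine atom. Two bonds form, N4-C6 and N5-C1, joining the ends of the azide chain to the two alkyne carbons. No bond breaks as drawn: N4-N3, N3-N5 and C6-C1 all remain as bonds of the new ring. The varied group stands directly on N4, an atom that takes on a new bond. Each product is a triazole, a ring of five atoms: N4, N3, N5, C1 and C6. In it, the bromine atom on C6 lies next to N4, and the methyl group on C1 lies next to N5.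

One set of geometries, from the gas phase, serves both media; electronic energy and the level B3LYP-D3(BJ)/def2-SVP hold for every barrier here; both members' barriers are counted from the separated molecules; two barriers that lie 1.0 kcal/mol or less apart count as too close to call.

In the gas phase, the methoxymethyl member has a barrier of 14.3 kcal/mol and the tert-butyl member one of 16.3 kcal/mol, a gap of 2.0 kcal/mol with the methoxymethyl member as the lower.

For the methoxymethyl member the barrier in a conductor-like polarizable continuum model of toluene is 15.5 kcal/mol, for the tert-butyl member it is 17.5 kcal/mol; between the two lies a gap of 2.0 kcal/mol, the methoxymethyl member being the lower.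

Set against the gas phase, the conductor-like model of toluene moves the methoxymethyl member's barrier by +1.2 kcal/mol and the tert-butyl member's by +1.2 kcal/mol: taken as the tert-butyl member's barrier less the methoxymethyl member's, the gap is +2.0 kcal/mol before the change and after, no move to the tenth.

Taking the counted pairs of the class together, 420 pairs of 327 reactions, the same change of medium moves a barrier by 1.2 kcal/mol in the median and a pair's gap by 0.2 kcal/mol, sizes without sign; eight of ten gaps move by 0.5 kcal/mol or less; where the gap is called in the gas phase, in 226 pairs, the order holds in the conductor-like model of toluene in 201, turns in none and is too close to call in 25; this pair is one of those counted.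

When a further pair of the class is taken up, carry the gap over from the gas phase to the conductor-like model of toluene unchanged and allow 0.5 kcal/mol, which covers eight cases of ten; against a gap's 0.2 kcal/mol, a barrier's own median move is 1.2 kcal/mol: twice as much or more; none of these numbers says how accurate the continuum model is.

This pair's gap moves by 0.0 kcal/mol, within the 0.5 kcal/mol that eight of ten keep; the pair's order holds: the methoxymethyl member has the lower barrier in the gas phase and in the conductor-like model of toluene.

How often such an estimate holds was counted on some computed cases of the class; for further cases it may hold less often.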